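Start with what the drawing shows. In the reactant `N/[N:7]=[C:3](\N)[C:5](=[O:6])[NH:2]O` the carbonyl carbon C5 carries O6 as a double bond, the nitrogen N2 and the carbon C3. N2 holds one hydrogen and a hydroxy group. C3 bears an amino group and is doubly bonded to N7, and N7 in turn carries an amino group of its own. The carbonyl group and the carbon-nitrogen double bond are therefore direct neighbours.

The product is `N[N:7]([C:3](N)=[C:5]=[O:6])[NH:2]O`. Here N2, with its hydroxy group still attached, has moved from carbon to nitrogen. The bond N2-C5 breaks. The bond N2-N7 forms. C3-N7 drops to a single bond, and C5-C3 rises to a double bond. What remains at C5 is a carbon with two double bonds, one to C3 and one to O6, while N7 ends with three single bonds, two of them to other nitrogens.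

At the saddle point N2, C5, C3 and N7 make up a ring of four atoms, and O6 stands outside that ring on C5.

For anyone who wants to use this shift, two things are open. How high is the climb to that four-membered arrangement? And how far does the answer depend on the level chosen for the energy?

A word on conventions comes before any energy: the level is B3LYP-D3(BJ)/def2-SVP in the gas phase and the energies are given in electronic energy, unless something else is named; a barrier is counted from the minimum at the reactant end of the path.

The structures were optimised once, and the other levels are energy evaluations on those same structures. Going through the levels by name, on the geometries optimised at B3LYP-D3(BJ)/def2-SVP, the saddle point's and those of the minima on both sides, the barrier in electronic energy above the minimum at the reactant end of the path in the gas phase comes to 79.9 kcal/mol at B3LYP-D3(BJ)/def2-SVP, 80.3 kcal/mol at B3LYP/def2-SVP and 80.8 kcal/mol at M06-2X/def2-TZVP.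

The cost of reaching the product is a separate question. With the level of the geometries, the calculation finds a reaction energy of 68.2 kcal/mol in electronic energy between the minima at the two ends of the path at B3LYP-D3(BJ)/def2-SVP in the gas phase. Next to it stands a reaction energy of 68.2 kcal/mol in electronic energy between the minima at the two ends of the path at B3LYP/def2-SVP//B3LYP-D3(BJ)/def2-SVP in the gas phase. The third entry is a reaction energy of 66.6 kcal/mol in electronic energy between the minima at the two ends of the path at M06-2X/def2-TZVP//B3LYP-D3(BJ)/def2-SVP in the gas phase.

Now the differences in the climb, in the same order of levels. Set against B3LYP-D3(BJ)/def2-SVP, B3LYP/def2-SVP//B3LYP-D3(BJ)/def2-SVP moves the barrier, counted from the minimum at the reactant end of the path, by 0.4 kcal/mol, which counts as about the same, both in electronic energy in the gas phase. Set against B3LYP-D3(BJ)/def2-SVP, M06-2X/def2-TZVP//B3LYP-D3(BJ)/def2-SVP moves the barrier, counted from the minimum at the reactant end of the path, by 0.9 kcal/mol, which counts as about the same, both in electronic energy in the gas phase.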